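The question: for the step `C/[N:5]=[N+:9](\C)[N-:8]C(=O)C(F)(F)F.C[C:7](CC#N)=[CH2:6]>>C[N:5]1[N:9](C)[N:8](C(=O)C(F)(F)F)[CH2:6][C@@:7]1(C)CC#N`, how high is the barrier, how long are the two new bonds at the transition state, and where on the path does that transition state stand?

The forecaster reasoned that N8 would meet the unsubstituted terminal carbon C6, while N5 would have to reach the fully substituted carbon C7.

The step drawn here, read from left to right, is a 1,3-dipolar cycloaddition of an azimine to an alkene.

Partner A is `C/[N:5]=[N+:9](\C)[N-:8]C(=O)C(F)(F)F`, which bears N5, N8 and N9, and partner B is `[CH2:6]=[C:7](C)CC#N`, which bears C6 and C7. In partner A, N5 and N9 each carry a methyl group, N8 carries the trifluoroacetyl group, and N5 is drawn double-bonded to N9. In partner B, C7 carries a methyl group and a cyanomethyl group, C6 is a methylene end, and C6 is drawn double-bonded to C7. Two bonds form, N5-C7 and N8-C6, and the three nitrogens, C6 and C7 end up in one ring. N5-N9 drops to a single bond, and C7-C6 drops to a single bond.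

From these structures one would expect N8-C6 to be clearly the shorter new bond, since nothing on C6 should keep N8 away. N5-C7 should be the longer one, because the methyl and cyanomethyl groups on C7 would stand in the way of N5. The forecaster argued that the trifluoroacetyl group would pull electron density from N8 and would damp the nucleophilicity of partner A. It judged that neither partner would be strongly polarized, so the orbital match should be ordinary. The forecaster assumed that the substitution at C7 would add cost as well. It concluded that the barrier would get no special help from either partner. The forecaster inferred that the transition state would stand roughly midway along the path, with the new bonds still stretched.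

The transition state treated here is endo, and the optimised structure is a saddle point with a single imaginary frequency of 346i cm-1. Along the path the bonds change in one stage. Of the stretching of the two forming bonds in the imaginary mode, N5-C7 makes up 52%.

Take N5-C7 now. The optimised geometry has N5-C7 at 2.17 Å at the transition state. The forecast of 2.45 Å for N5-C7 came out 0.28 Å too long.

At the other end of partner A, the computed structure places N8-C6 at 2.05 Å, and the forecast of 2.20 Å for N8-C6 came out 0.15 Å too long, which counts as a hit. N8-C6 at the transition state, 2.05 Å, is shorter than N5-C7, 2.17 Å. The closed ring then has N5-C7 at 1.48 Å at the product end of the path and N8-C6 at 1.46 Å.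

Lengths alone leave open how far each bond has come, and bond orders speak to that. Bond orders are Wiberg bond orders in the IAO basis and charges are IAO charges, at B3LYP-D3(BJ)/def2-SVP. The new bonds carry an N5-C7 bond order of 0.39 at the transition state and an N8-C6 bond order of 0.40. The old bonds carry an N5-N9 bond order of 1.32 and a C7-C6 bond order of 1.42. N5-C7 has made 40% of its change in bond order, and N8-C6 has made 41% of its change in bond order. N8-C6 and N5-C7 are about equally far along at the transition state. On average the two forming bonds stand at 41% of their change in bond order at the transition state. The blind forecast that the transition state would be central holds: this is a central transition state.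

Next, the electrons. Between the two molecules, partner B has given up 0.08 e of charge at the transition state, and partner A has taken up 0.08 e of charge at the transition state. Of the atoms that meet, N8 and C6 both become less negative: N8 has a charge of -0.34 e on N8 at the reactant end of the path and a charge of -0.21 e on N8 at the transition state. For C6 the calculation has a charge of -0.32 e on C6 at the reactant end of the path and a charge of -0.23 e on C6 at the transition state. Among the frontier orbitals of the two partners, the gap from the HOMO of partner B to the LUMO of partner A at B3LYP-D3(BJ)/def2-SVP, 4.7 eV, is smaller than the gap from the HOMO of partner A to the LUMO of partner B at B3LYP-D3(BJ)/def2-SVP, 6.9 eV.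

Now the energies. Unless something else is named, an energy here is an electronic energy at ωB97M-V/def2-TZVP on geometries from B3LYP-D3(BJ)/def2-SVP in the gas phase, and a barrier is counted from the separated molecules. Bending the partners into their shapes at the saddle point has a price: the electronic distortion energy of partner B at B3LYP-D3(BJ)/def2-SVP in the gas phase, 13.8 kcal/mol, is larger than that of partner A, 10.0 kcal/mol. Next comes an electronic interaction energy of -19.7 kcal/mol between the two distorted partners at the transition state at B3LYP-D3(BJ)/def2-SVP in the gas phase. Over the whole step, the calculation arrives at a reaction energy in electronic energy between the separate, relaxed molecules of the two sides at ωB97M-V/def2-TZVP//B3LYP-D3(BJ)/def2-SVP in the gas phase that comes to -42.0 kcal/mol.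

The climb itself comes with two figures. The first is a barrier of 4.2 kcal/mol in electronic energy above the separated molecules at B3LYP-D3(BJ)/def2-SVP in the gas phase. The second is a barrier of 13.4 kcal/mol in electronic energy above the separated molecules at ωB97M-V/def2-TZVP//B3LYP-D3(BJ)/def2-SVP in the gas phase. The blind forecast of 19.0 kcal/mol for the barrier in electronic energy above the separated molecules at ωB97M-V/def2-TZVP//B3LYP-D3(BJ)/def2-SVP in the gas phase came out 5.6 kcal/mol too high.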